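Start with what the forecaster could see: the structures, the bonds that change, the level, the medium and the question asked. What could it not see? Any number from the calculation. You stand where it stood if you read the reaction as drawn: `C=CC[N+:6](=[CH2:8])[O-:3].CS(=O)(=O)[C:7](C)=[CH2:9]>>C=CC[N:6]1[CH2:8][CH2:9][C@@:7](C)(S(C)(=O)=O)[O:3]1`. As drawn, from left to right, this step is a 1,3-dipolar cycloaddition of a nitrone to an alkene. Partner A is `C=CC[N+:6](=[CH2:8])[O-:3]`, which bears O3, N6 and C8, and partner B is `[CH2:9]=[C:7](C)S(C)(=O)=O`, which bears C7 and C9.

Read the drawing with me. N6 carries an allyl group, O3 and the methylene carbon C8. C7 carries a methyl group, a methylsulfonyl group and the methylene carbon C9. C8-C9 forms and O3-C7 forms, so a ring of five atoms closes: N6, C8, C9, C7 and O3. C8-N6 drops to a single bond, and C9-C7 drops to a single bond.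

What would you make of that? The forecaster reasoned that the sulfonyl group should draw electrons out of the alkene. It reasoned that C9 would then be the electrophilic end, and it mistook C8 for the nucleophilic end, which in a nitrone is the oxygen. On that premise, the forecaster expected C8-C9 to carry the charge transfer from partner A to partner B. The forecaster thought C7 would be hard to approach because it bears two substituents. It expected a clearly longer distance for O3-C7 than for C8-C9 at the transition state. The forecaster also guessed one number for each of these distances and one for the barrier. The forecaster inferred from the long carbon-oxygen distance and from its guessed barrier that the transition state would be early.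

Now to the calculation, and first to the height of the climb. Unless something else is named, barriers are counted from the complex of the two partners and given in electronic energy, in the gas phase, at ωB97M-V/def2-TZVP//B3LYP-D3(BJ)/def2-SVP. How high is it? Level after level on the same structures (the saddle point and the minima on both sides, from B3LYP-D3(BJ)/def2-SVP), the barrier in electronic energy above the complex of the two partners in the gas phase reads 11.2 kcal/mol at B3LYP-D3(BJ)/def2-SVP, 11.0 kcal/mol at B3LYP-D3(BJ)/6-31G(d), 14.1 kcal/mol at B3LYP-D3(BJ)/def2-TZVP, 15.7 kcal/mol at M06-2X/def2-TZVP and 14.6 kcal/mol at ωB97M-V/def2-TZVP. The blind forecast of 13.5 kcal/mol for the barrier in electronic energy above the complex of the two partners at ωB97M-V/def2-TZVP//B3LYP-D3(BJ)/def2-SVP in the gas phase proved 1.1 kcal/mol too low, which counts as a hit. On the far side of the saddle point lies the ring, and the calculation gives a -30.2 kcal/mol reaction energy between the minima at the two ends of the path, in electronic energy at ωB97M-V/def2-TZVP//B3LYP-D3(BJ)/def2-SVP in the gas phase.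

What does the saddle point cost each partner? The electronic distortion energy of partner A at B3LYP-D3(BJ)/def2-SVP in the gas phase, 14.5 kcal/mol, is larger than that of partner B, 11.1 kcal/mol. Against that cost stands an electronic interaction energy of -29.2 kcal/mol between the two distorted partners at the transition state at B3LYP-D3(BJ)/def2-SVP in the gas phase. And the frontier orbitals of the two partners? The gap from the HOMO of partner A to the LUMO of partner B at B3LYP-D3(BJ)/def2-SVP, 5.1 eV, is smaller than the gap from the HOMO of partner B to the LUMO of partner A at B3LYP-D3(BJ)/def2-SVP, 7.1 eV.

Turn now to the geometry of the saddle point, beginning with the carbon-carbon contact. The optimised structure has C8-C9 at 2.09 Å at the transition state. The forecast of 2.12 Å for C8-C9 proved 0.03 Å too long, which counts as a hit. For the carbon-oxygen contact, the same structure has O3-C7 at 2.19 Å. The forecast of 2.52 Å for O3-C7 proved 0.33 Å too long. The finished ring has C8-C9 at 1.54 Å at the product end of the path and O3-C7 at 1.42 Å.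

The bond orders are of Wiberg's kind, in the IAO basis and the charges are IAO charges, at B3LYP-D3(BJ)/def2-SVP. Where does the charge stand? Partner A has given up 0.04 e of charge at the transition state, and partner B has taken up 0.04 e of charge at the transition state. And how far have the bonds come? The saddle point has C8-C9 with a bond order of 0.44 at the transition state and O3-C7 with a bond order of 0.30. Among the bonds present from the start, the computed structure has C8-N6 with a bond order of 1.35, C9-C7 with a bond order of 1.49 and N6-O3 with a bond order of 1.23. C8-C9 stands at 44% of its change in bond order, and O3-C7 stands at 30% of its change in bond order. On average the two forming bonds stand at 37% of their change in bond order. Along the path the bonds change in one stage, with a synchronicity of 0.82 at the transition state. The blind forecast that the transition state would be early holds: this is an early transition state.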